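What happens, bond by bond, in `Fc1cc(F)cc([C@@H:4]2[CH2:6][CH:1]=[N:5]2)c1>>Fc1cc(F)cc(/[CH:4]=[N:5]/[CH:1]=[CH2:6])c1`?

Begin with the bonds that have to change. C6-C4 breaks. C6-C1 rises to a double bond, N5-C4 rises to a double bond, and C1-N5 drops to a single bond. The reactant contains a four-membered ring, and the product is an open chain. Now look at what sits on the reacting atoms. C4 carries one hydrogen and the benzene ring with its two fluorine atoms, C6 is a methylene group, and C1 carries one hydrogen.

The step drawn here, read from left to right, is a four-electron ring opening of a 1-azetine.

That leaves several open questions. How long is C6-C4 at the saddle point? How far have the four bonds moved there? Does charge gather at either end of the bond that breaks? How high is the climb, and where does the step end?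

Start with length. The optimised structures have C6-C4 measuring 1.57 Å at the reactant end of the path and C6-C4 measuring 2.10 Å at the transition state.

To follow the bonds, we need a convention: bond orders are Wiberg bond orders in the IAO basis and charges are IAO charges, at B3LYP-D3(BJ)/def2-SVP. The saddle point has C6-C4 with a bond order of 0.57 at the transition state, and C6-C4 has made 44% of its change in bond order. The other three bonds in that structure show C6-C1 with a bond order of 1.31, N5-C4 with a bond order of 1.26 and C1-N5 with a bond order of 1.63. Where does that place the saddle point between reactant and product? This is a central transition state. And how many stages does the path have? The path runs in one stage.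

Next, the charges at the two carbon atoms of the bond that breaks. The calculation assigns a charge of -0.29 e on C6 at the reactant end of the path and a charge of 0.01 e on C4. Moving along to the saddle point, we find a charge of -0.34 e on C6 at the transition state and a charge of 0.03 e on C4.

Now we can turn to the height of the climb. What follows is electronic energy at ωB97M-V/def2-TZVP on geometries from B3LYP-D3(BJ)/def2-SVP in the gas phase wherever nothing else is named, with each barrier counted from the minimum at the reactant end of the path. For this ring opening, the calculation gives a barrier in electronic energy above the minimum at the reactant end of the path at ωB97M-V/def2-TZVP//B3LYP-D3(BJ)/def2-SVP in the gas phase that comes to 30.7 kcal/mol.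

And where does the step end? The path closes with a reaction energy in electronic energy between the minima at the two ends of the path at ωB97M-V/def2-TZVP//B3LYP-D3(BJ)/def2-SVP in the gas phase that comes to -6.8 kcal/mol.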